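`C=CC[N+:9](=[CH2:4])[O-:8].C1CC1[CH:7]=[CH2:2]`

Note to self, reading the drawing: the nitrone carries an allyl group on its nitrogen N9, and the alkene carries a cyclopropyl group on C7. The reaction as drawn: `C=CC[N+:9](=[CH2:4])[O-:8].C1CC1[CH:7]=[CH2:2]>>C=CC[N:9]1[CH2:4][C@@H:7](C2CC2)[CH2:2][O:8]1`. As drawn, from left to right, this step is a 1,3-dipolar cycloaddition of a nitrone to an alkene.

The nitrone is neutral overall, with a formal plus charge on N9 and a formal minus charge on O8, and N9 is double-bonded to the methylene carbon C4. On the alkene, C2 is a methylene end and C7 holds one hydrogen beside the cyclopropyl group. Two bonds form: C4-C7 and O8-C2. C4-N9 drops to a single bond, and C7-C2 drops to a single bond. The product is `C=CC[N:9]1[CH2:4][C@@H:7](C2CC2)[CH2:2][O:8]1`, where N9, C4, C7, C2 and O8 make up a ring of five atoms as drawn, N9 and O8 carry no formal charge, and C7 is a stereocentre. At the saddle point the reacting atoms form a ring of five atoms, and the shape is exo, with cyclopropyl as the reference group.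

The structures are the gas-phase ones throughout, and a solvent model is laid on them in single-point calculations; barriers are told in electronic energy, at B3LYP-D3(BJ)/def2-SVP; a barrier is counted from the separated molecules. This step's barrier is 9.4 kcal/mol in the gas phase and 10.9 kcal/mol in a conductor-like polarizable continuum model of toluene; the shift with the change of medium is +1.5 kcal/mol. Across the 489 steps counted in this class, the shifts centre on a median of +1.6 kcal/mol, with eight of ten inside +0.9 kcal/mol to +2.4 kcal/mol; this step belongs to those counted and lies within that span. If a further step of this class is in question, add 1.6 kcal/mol to its barrier in the gas phase to estimate the one in the conductor-like model of toluene; that estimate has a margin of 0.8 kcal/mol, the span's greatest distance from the median; the margin is as wide as the shift scatters in the class and says nothing of a model's accuracy. This step's barrier by the rule is 9.4 kcal/mol plus 1.6 kcal/mol, which is 11.0 kcal/mol; the barrier computed in the conductor-like model of toluene is 10.9 kcal/mol, a distance of 0.1 kcal/mol, inside the margin; with nothing added the gap would be 1.5 kcal/mol.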